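Bonds first, here is the step: `[CuH:1]<-1<-2(<-[CH:2](CN(c3c(cccc3Cl)Cl)C3=NCCN3)=[CH2:3]2)<-[P](CC[P]1(C(C)C)C(C)C)(C(C)C)C(C)C>>[Cu:1]<-1(<-[P](C(C)C)(C(C)C)CC[P]1(C(C)C)C(C)C)[CH2:3][CH2:2]CN(C1NCCN=1)c1c(Cl)cccc1Cl`. In the drawing C2-H1 forms, and Cu1-H1 and Cu1-C2 break. What happens here is the shift of a hydride from copper to the inner carbon of a bound alkene. An arrow shows a ligand atom that lends electrons to the metal, and neighbouring carbons with arrows are held side-on as one unit. The neural network potential OrbMol v2 provided both energies and geometries; the potential was trained to reproduce ωB97M-V/def2-TZVPD, and geometries and energies carry a correction from a small network, which learned at that level from related steps but from none that leave copper on the end carbon. In the starting complex Cu1 holds bis(diisopropylphosphino)ethane.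

Reading the rest of the start: copper also carries H1 directly, and C2-C3 sits on it side-on as the alkene. C3 is the end carbon, a bare methylene. C2 carries one hydrogen and a methylene group leading to a nitrogen. That nitrogen holds an aromatic ring with two chlorines and a five-membered ring with two nitrogens of its own. The side chain has no bond to copper. The atom on the move is H1, travelling from copper to C2, while C3 stays with copper.

The drawing leaves a few things open. Which carbon of the alkene takes H1? The direction of addition was set by the drawing and not found by the calculation, and the direction that puts Cu1 on C2 is not told here. Does the hydride go for some other group before the alkene? Whether the hydride would take another group of the molecule first was not examined. Which spin state does the complex sit in? The complex was computed as a singlet throughout. Where does the complex come from? This is a single step of the cycle, from a complex taken as already formed.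

Now the shape. Cu1-H1 moves from 1.58 Å at the start to 1.60 Å in the transition state. At the start Cu1-C2 is 2.13 Å, at the saddle point 2.10 Å. At the start C2-C3 is 1.37 Å, at the saddle point 1.43 Å. C2-H1 measures 1.65 Å in the transition state. At the end C2 carries the former H1, C3 holds copper through an ordinary sigma bond, and the alkene has become a saturated alkyl chain. No bond lengths are quoted for the end, as too few were checked.

Now the energies. Counting starts at the starting minimum, in gas-phase electronic energy. The forward step crosses an activation barrier of 5.6 kcal/mol. The barrier is that of a single starting conformer. The step ends 16.1 kcal/mol below its start, which leaves 21.7 kcal/mol for the reverse step. The electronic energies hold no zero-point energy, and a hydrogen moves in this step.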